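`CC(=O)[C@@H]1[C@@H](Cl)[C@H:3]2[C:8](=O)[O:2][C@@H:4]1[CH:5]=[CH:9]2`

As drawn, the reacting atoms C3 and C4 are ring carbons that each carry one hydrogen, with C3 next to a carbon bearing chlorine and C4 next to a carbon bearing an acetyl group, and the reaction reads `CC(=O)[C@@H]1[C@@H](Cl)[C@H:3]2[C:8](=O)[O:2][C@@H:4]1[CH:5]=[CH:9]2>>O=[C:8]=[O:2].CC(=O)[C@@H]1[C@@H](Cl)[CH:3]=[CH:9][CH:5]=[CH:4]1`. The step drawn here, read from left to right, is a retro-Diels-Alder loss of carbon dioxide from the bicyclic adduct of a 2-pyrone and an alkene. The reactant `CC(=O)[C@@H]1[C@@H](Cl)[C@@H:3]2[CH:9]=[CH:5][C@H:4]1[O:2][C:8]2=O` is a bicycle with C3 and C4 as its bridgeheads. One bridge is the carbonyl carbon C8 with the ring oxygen O2, C8 bonded to C3 and O2 bonded to C4. A second bridge is the alkene pair C9 and C5, C9 bonded to C3 and C5 bonded to C4. The third is the pair of saturated carbons bearing chlorine and the acetyl group. On the product side stand `O=[C:8]=[O:2]`, made up of C8, O2 and the carbonyl oxygen of C8, and `CC(=O)[C@H]1[CH:4]=[CH:5][CH:9]=[CH:3][C@@H]1Cl`, a six-membered carbon ring built from C3, C9, C5, C4 and the two saturated carbons. No atom pair is newly bonded on the product side: C3-C8 breaks and C4-O2 breaks. C3-C9 rises to a double bond, C5-C4 rises to a double bond, C9-C5 drops to a single bond, and O2-C8 rises to a double bond. By reaction energy is meant the difference between the separate, relaxed molecules of the two sides; electronic energies in the gas phase are used throughout; both levels are run on one set of geometries, from B3LYP-D3(BJ)/def2-SVP. The reaction energy of this step is -5.0 kcal/mol at B3LYP-D3(BJ)/def2-SVP, -3.3 kcal/mol at ωB97M-V/def2-TZVP, a shift of +1.7 kcal/mol. Among the 384 steps counted for this class, shifts run from +0.7 kcal/mol to +2.7 kcal/mol in eight cases of ten, with a median of +1.5 kcal/mol; among those counted, this step lies inside that span. For a further step in this class, the class's rule gives its reaction energy at ωB97M-V/def2-TZVP as the one at B3LYP-D3(BJ)/def2-SVP plus 1.5 kcal/mol, with a margin of 1.2 kcal/mol, that span's farthest reach from its median; the margin tells how well the one level can stand in for the other in this class, not how accurate either is. For this step the rule yields -5.0 kcal/mol plus 1.5 kcal/mol, that is -3.5 kcal/mol; the calculation at ωB97M-V/def2-TZVP has -3.3 kcal/mol, 0.2 kcal/mol away, inside the margin.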